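Look at the substituents on the ring atoms. In `C[C@@H:7]1[CH:8]=[C:5](c2ccncc2)[CH2:4][N:9]=[N:2]1` a methyl group and one hydrogen sit on C7, and a pyridine ring sits on C5, joined through the carbon opposite its own nitrogen. C8 carries one hydrogen, and C4 is a plain methylene with two hydrogens. Neither N2 nor N9 carries any substituent.

Now the skeleton. The starting material is a single six-membered ring with two neighbouring nitrogens joined by a double bond, and with one carbon-carbon double bond across the ring from them. Going round by label, N2 is bonded to C7, C7 to C8, C8 to C5 by the double bond, C5 to C4, C4 to N9, and N9 back to N2. Each nitrogen therefore has a saturated carbon beside it: C7 on one side, C4 on the other. C7 is the one stereocentre of the molecule.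

The reaction as drawn is `C[C@@H:7]1[CH:8]=[C:5](c2ccncc2)[CH2:4][N:9]=[N:2]1>>C/[CH:7]=[CH:8]/[C:5](c1ccncc1)=[CH2:4].[N:9]#[N:2]`. C7-N2 breaks and C4-N9 breaks in the same step, and the two nitrogens leave the ring as `[N:9]#[N:2]`, with N9-N2 rising to a triple bond. In the carbon part, C7-C8 rises to a double bond, C5-C4 rises to a double bond, and C8-C5 drops to a single bond.

What remains of the ring is the open diene `[CH2:4]=[C:5](/[CH:8]=[CH:7]/C)c1ccncc1`, a chain of four carbons in the order C7, C8, C5, C4. The methyl group stays on C7, now a double-bond carbon with one hydrogen, and the stereocentre is gone. That double bond is drawn trans, with the methyl group and C5 on opposite sides. C8 keeps its hydrogen at an inner position of the chain. The pyridine ring stays on C5, the other inner position, and C4 ends up as the terminal methylene of the diene.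

36 reactions that we have computed ourselves make up a card of this reaction's class: each, as drawn, a retro-Diels-Alder loss of dinitrogen from a 3,6-dihydropyridazine to a diene, each with a path that joins its two ends; all of them are computed here along the path that forms the new stereogenic double bond in the (E) form, start from a 3,6-dihydropyridazine with groups beside nitrogen and on the double bond, and vary in the group on a double-bond carbon of 3,6-dihydropyridazine, with a fixed methyl group on the saturated ring carbon on the far side of the double bond. At ωB97M-V/def2-TZVP//B3LYP-D3(BJ)/def2-SVP in the gas phase, all energies are electronic; a barrier counts from the minimum at the reactant end of the path. On the card the middle eight tenths of the barriers run from 11.6 kcal/mol to 12.9 kcal/mol, around a median of 12.3 kcal/mol. How far such an estimate carries, the members show: left out in turn and given the median of the others, they are missed by 0.5 kcal/mol on the mean; for 97% of them the estimate lies within two kcal/mol. This reaction's own estimate, made without it, is 12.3 kcal/mol. Its calculated barrier is 12.4 kcal/mol. Among the card's barriers this one lies inside the span that holds eight of ten. The estimate missed by 0.1 kcal/mol, too low; that is smaller than the card's mean error of 0.5 kcal/mol. At the saddle point, C7-N2 measures 1.84 Å to 1.90 Å in eight of ten of the card's reactions, 1.88 Å by the card's estimate and 1.87 Å in the calculation; C4-N9 measures 1.74 Å to 1.81 Å in eight of ten of the card's reactions, 1.77 Å by the card's estimate and 1.79 Å in the calculation. The saddle point is early, judged by how far the bond changes have come.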